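`O=C1NC[C@H:1]2C[N:3]12`

Question: how high is the barrier, and what does the transition state look like, when H1 moves from C1 to N3 in `O=C1NC[C@H:1]2C[N:3]12` to give `O=C1NC[C-:1]2C[NH+:3]12`?

The forecaster could see the two drawn structures, the two bonds that change, and the level and medium of the calculation. It could see no energy, no length and no bond order. The structures themselves say the following. C1 is the carbon shared by the five-membered ring and the three-membered ring. N3 is the nitrogen shared by the same two rings, and it is bonded directly to C1. H1 starts on C1. C1-H1 breaks and N3-H1 forms. In the product as drawn, C1 bears a formal negative charge and N3 a formal positive charge. C1, N3 and H1 are the three reacting atoms, so they form a ring of three atoms at the transition state.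

The forecaster reasoned that a hydrogen passing between two directly bonded atoms would be forced into a tight three-centre arrangement. It expected the angle at H1 to be bent away from linear, so that neither changing bond could take up a good orientation. On this ground alone the barrier should be very high, in the forecaster's view. The forecaster argued further that the product would have its opposite charges left without any surrounding medium to support them. It reasoned that the negative carbon would find no carbonyl group directly attached to it, and that the carbonyl group beyond the nitrogen could not help. The forecaster judged a nitrogen of a three-membered ring in a fused bicycle to be an uncomfortable place for a proton. The product was therefore expected to lie high above the reactant. From that the forecaster inferred a late transition state, with the bond from carbon to hydrogen expected to be appreciably stretched. The bond from nitrogen to hydrogen should then be close to its final length, the forecaster thought.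

Now the calculation, beginning with geometry. The calculation gives C1-H1 at 1.09 Å at the reactant end of the path, and it gives N3-H1 at 1.02 Å at the product end of the path. Between these two ends, the path has a single stage. The saddle point found on it shows lengths of 1.16 Å for N3-H1 and 1.43 Å for C1-H1 at the transition state, and it carries a single imaginary frequency of 1107i cm-1. Within that mode, of the stretching of the two forming and breaking bonds in the imaginary mode, C1-H1 makes up 63%.

A word on the measures used next: bond orders are Wiberg bond orders in the IAO basis and charges are IAO charges. At the saddle point the calculation gives an N3-H1 bond order of 0.54 at the transition state and a C1-H1 bond order of 0.34. Averaged over both bonds, the two forming and breaking bonds have made 63% of their change in bond order on average. The charges tell where the electrons go while H1 travels. For the carbon the calculation gives -0.03 e on C1 at the reactant end of the path, and then -0.21 e on C1 at the transition state. For the migrating hydrogen it gives 0.15 e on H1 at the reactant end of the path, and then 0.27 e on H1 at the transition state.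

The energies come next, and their convention is stated once: what follows is electronic energy at B3LYP-D3(BJ)/def2-SVP in the gas phase wherever nothing else is named, with each barrier counted from the minimum at the reactant end of the path. The calculation gives a reaction energy of 48.5 kcal/mol in electronic energy between the minima at the two ends of the path at B3LYP-D3(BJ)/def2-SVP in the gas phase. For the climb to the saddle point it gives a 67.6 kcal/mol barrier in electronic energy above the minimum at the reactant end of the path at B3LYP-D3(BJ)/def2-SVP in the gas phase.

The guesses can now be taken one at a time. On the place of the saddle point along the path, the blind forecast that the transition state would be late holds: this is a late transition state. On the bond to carbon, the blind forecast of 1.40 Å for C1-H1 at the transition state came out 0.03 Å too short, which counts as a hit. On the bond to nitrogen, the forecast of 1.25 Å for N3-H1 came out 0.09 Å too long, which counts as a hit. On the height of the climb, the blind forecast of 70.0 kcal/mol for the barrier in electronic energy above the minimum at the reactant end of the path at B3LYP-D3(BJ)/def2-SVP in the gas phase came out 2.4 kcal/mol too high.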